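Notes to self on one methylation step. The forecaster had the structures and the list of bonds that change, and it had none of the calculation's numbers.

The step as drawn: `[N+](c1ccc(cc1)-c1ccc(C(=O)Nc2n[c:5]3[n:8]c(cc(C)n3s2)=O)o1)([O-])=O.[CH3:3][Br:9]>>[O-][N+](c1ccc(-c2oc(C(=O)Nc3sn4[c:5]([n+:8](c(=O)cc4C)[CH3:3])n3)cc2)cc1)=O.[Br-:9]`

As drawn, the step is a substitution of halide by a pyridine-type ring nitrogen.

In the substrate N8 is a ring nitrogen with no substituent, bonded to C5 and to the ring carbonyl carbon. C5 is shared with the fused ring that holds the sulfur. An amide, a furan and a nitrophenyl group hang off that fused ring. The bromomethane supplies C3. Between the two sides N8-C3 forms and C3-Br9 breaks. In the product N8 bears the methyl group and a formal positive charge, and bromine stands as the bromide anion.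

The forecaster reasoned that N8 would attack C3 from behind with its in-plane lone pair, while bromide would leave along the same axis. The forecaster argued that two neutral molecules would give an ion pair here. With nothing to stabilise that charge separation, the step should be clearly uphill. The forecaster judged N8 to be amidine-like and fairly basic. The forecaster thought the conjugated framework could spread the positive charge and should bring the barrier somewhat under that of a simple pyridine. The forecaster reasoned that bringing two molecules together should cost free energy on top of the electronic barrier. Its free energy barrier would be those two parts combined. The forecaster expected a late transition state, with the carbon-bromine bond stretched well beyond its normal length. The forming bond to nitrogen should stay longer than its final length.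

Now the calculation. OrbMol v2 (a neural network potential) produced both geometries and energies. For the energy, the measure is gas-phase free energy (298 K, 1 atm, Grimme's treatment of low modes), from the isolated molecules, where nothing else is named. This step carries a barrier of 37.3 kcal/mol. The blind guess of 32.0 kcal/mol for the barrier lay 5.3 kcal/mol too low. One initial conformer underlies the barrier.

Next, the electrons and the bonds. GFN2-xTB provided charges and Wiberg bond orders. On charge, the substrate has given up charge at the saddle point, and the bromomethane has taken up charge at the saddle point. The optimised saddle point shows an N8-C3 bond order of 0.49 at the saddle, a C3-Br9 bond order of 0.40 and an N8-C5 bond order of 1.42.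

For the breaking bond, the geometries show a C3-Br9 distance of 1.95 Å at the start of the path and C3-Br9 at 2.55 Å at the saddle. The guess of 2.50 Å for C3-Br9 turned out 0.05 Å too short.

For the forming bond, the geometries show N8-C3 measuring 1.89 Å at the saddle and N8-C3 at 1.47 Å at the path's end. The blind forecast of 2.02 Å for N8-C3 at the saddle point ended up 0.13 Å too long. The potential mimics ωB97M-V in def2-TZVPD.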